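Which bonds have to be made and broken, atom by atom, in `CO[C@H:5]1[C:7](=O)[CH:6]=[C:1]1c1ccco1>>CO/[CH:5]=[C:1](\c1ccco1)[CH:6]=[C:7]=O`?

As drawn, from left to right, this step is an electrocyclic ring opening of a cyclobutenone to a vinylketene.

The one bond to break is C7-C5, the ring bond between the carbonyl carbon and the carbon that carries the methoxy group, and no bond forms between atoms that were apart. In the reactant, C5, C7, C6 and C1 make up a four-membered ring. C5 is a stereocentre bearing a hydrogen and the methoxy oxygen, C7 is the ketone carbon, and C6 bears one hydrogen and is double-bonded to C1. C1 carries a furan ring, joined through the furan carbon next to the furan oxygen. In the open chain of the product, C1-C5 rises to a double bond, C6-C1 drops to a single bond and C7-C6 rises to a double bond. C7 is then the ketene carbon, double-bonded to both C6 and its oxygen. C5 is no stereocentre in the product. Across C1-C5, the product is drawn with the methoxy group on C5 cis to the furan ring on C1.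

Barriers are heights above the reactant at its lowest located minimum; all barriers rest on electronic energies from B3LYP-D3(BJ)/def2-SVP; the geometries are those optimised in the gas phase, and a solvent model enters by single-point energies on them. For this step the calculation gives a barrier of 21.7 kcal/mol in the gas phase and of 22.8 kcal/mol in a conductor-like polarizable continuum model of acetonitrile, a shift of +1.1 kcal/mol with the change of medium. In the class as counted, 919 steps, the median of the shifts is +1.4 kcal/mol, and +0.4 kcal/mol to +2.1 kcal/mol is the span of eight in ten; this step is one of the counted; it lies within that span. Turning to a further step of this class, add 1.4 kcal/mol to the value in the gas phase, and the result estimates that step's barrier in the conductor-like model of acetonitrile; the margin that goes with the estimate is 1.0 kcal/mol, the span's greatest distance from the median; the margin speaks of the shift alone and leaves open whether the continuum model is right; more than half of the median shift is margin here (1.0 kcal/mol of 1.4 kcal/mol): the direction carries to a further step, the size much less so. On the present step 21.7 kcal/mol plus 1.4 kcal/mol comes out at 23.1 kcal/mol; in the conductor-like model of acetonitrile the calculation finds 22.8 kcal/mol, so that 0.3 kcal/mol lies between the two, inside the margin; had nothing been added, 1.1 kcal/mol would lie between the two.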